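Read the two sides of `C=C[O-:7].CS[C:2]1=[CH:6][C:5](=O)CCC1>>C=C[O:7][C@@:2]1(SC)CCC[C:5]([O-])=[CH:6]1`, starting at the reacting atoms. On the left, O7 carries the formal negative charge and has one neighbour, the carbon of a vinyl group. The other species is a six-membered ring of carbon atoms. The ring holds a methylthio group on C2, and C2 is doubly bonded to C6. C6 carries one hydrogen and stands between C2 and C5. C5 is the carbonyl carbon of the ring. The remaining three ring atoms are methylene groups.

On the right, O7-C2 is the new bond, and the methylthio group stays on C2, which now has four single bonds: to O7, to sulfur, to C6 and to a methylene group. C2-C6 drops to a single bond, C6-C5 rises to a double bond, and the bond from C5 to its oxygen drops to a single bond. The negative charge is drawn on the oxygen at C5. One bond forms as drawn, and none breaks.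

As drawn, from left to right, this step is a conjugate addition to an unsaturated carbonyl compound.

Along the path the bonds change in one stage.

Two conventions run through all that comes. What follows is electronic energy at B3LYP-D3(BJ)/ma-def2-SVP (with p functions on hydrogen) in a conductor-like polarizable continuum model of dimethyl sulfoxide wherever nothing else is named, with each barrier counted from the complex of the two partners; the geometries were optimised in that medium too. By bond order is meant the Wiberg bond order in the IAO basis, by charge the IAO charge.

The atoms O7 and C2 are the pair to look at along the path. How far apart are they on the climb, and where does the energy stand there? 4% into the stretch of the path in which the bonds change, the electronic energy at B3LYP-D3(BJ)/ma-def2-SVP (with p functions on hydrogen) in a conductor-like polarizable continuum model of dimethyl sulfoxide stands at 6.1 kcal/mol above the complex of the two partners; O7-C2 is 2.58 Å long (bond order 0.05).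

And where do O7 and C2 stand further up, with the energy that goes with it? 48% into that stretch the energy stands at 12.3 kcal/mol; O7-C2 is 2.09 Å long (bond order 0.25). The point at 48% of that stretch is not the path's end: its energy stands 5.2 kcal/mol above the minimum at the product end of the path. The calculation gives a reaction energy in electronic energy between the minima at the two ends of the path at B3LYP-D3(BJ)/ma-def2-SVP (with p functions on hydrogen) in a conductor-like polarizable continuum model of dimethyl sulfoxide that comes to 7.1 kcal/mol.

At what point of the stretch has O7-C2 reached half its change? O7-C2 is half changed at 64% of the stretch of the path in which the bonds change.

Where does the transition state lie? The transition state lies at 67% of that stretch.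

How high does it stand? The climb to it comes out as a barrier of 13.8 kcal/mol in electronic energy above the complex of the two partners at B3LYP-D3(BJ)/ma-def2-SVP (with p functions on hydrogen) in a conductor-like polarizable continuum model of dimethyl sulfoxide. Beside that stands a barrier of 12.5 kcal/mol in electronic energy above the complex of the two partners at ωB97M-V/def2-TZVP//B3LYP-D3(BJ)/ma-def2-SVP (with p functions on hydrogen) in a conductor-like polarizable continuum model of dimethyl sulfoxide.

How far has the bond change come at the transition state? Judged by how far the bond change has come at the transition state, 54% (under 40% early, over 60% late), the transition state is central; the per cent of the stretch says where it lies on the way, which is another measure.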